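`CCC[C:1]#[N+:2][N-:5]C.C[N:9]=[CH2:8]`

Take the propyl group off C1, put a 3,5-difluorophenyl group in its place, and that is the whole difference between these two reactions. The propyl member runs as `CCC[C:1]#[N+:2][N-:5]C.C[N:9]=[CH2:8]>>CCC[C:1]1=[N:2][N:5](C)[CH2:8][N:9]1C`. The 3,5-difluorophenyl member runs as `C[N-:5][N+:2]#[C:1]c1cc(F)cc(F)c1.C[N:9]=[CH2:8]>>C[N:5]1[N:2]=[C:1](c2cc(F)cc(F)c2)[N:9](C)[CH2:8]1`. Both use the same partner, `[CH2:8]=[N:9]C`, which offers N9 and C8 across its double bond. In the other molecule, C1 sits at one end of a chain of three atoms, C1, N2 and N5, and N5 at the far end carries a methyl group.

Two bonds form: C1-N9 and N5-C8. The product has a five-membered ring of C1, N2, N5, C8 and N9. N9-C8 drops to a single bond, and C1-N2 is drawn triple in the starting material and double in the ring. The changed group stands directly on C1, an atom that gains a bond. N5, which gains the other new bond, lies beyond N2, away from the group.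

Anyone making this swap wants three things answered. How high is the barrier with each group? Does the bond at C1 get any further by the transition state with one group than with the other, and what about the bond at N5? And where does each reaction end up?

The barrier comes before the rest. Energies are given in electronic energy at ωB97M-V/def2-TZVP//B3LYP-D3(BJ)/def2-SVP in the gas phase and a barrier is counted from the complex of the two partners, unless something else is named. For this pair, going from the 3,5-difluorophenyl member to the propyl member raises the barrier in electronic energy above the complex of the two partners at ωB97M-V/def2-TZVP//B3LYP-D3(BJ)/def2-SVP in the gas phase by 1.5 kcal/mol, from 7.8 kcal/mol to 9.3 kcal/mol.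

Now the transition states, one member beside the other. The bond to look at is C1-N9, on the atom carrying the changed group, and then N5-C8, across the forming ring. The charges are IAO charges and the bond orders are of Wiberg's kind, in the IAO basis, at B3LYP-D3(BJ)/def2-SVP. Along the path, the transition state is early in both members. Bond by bond and atom by atom, the two members are about the same in the mean share of their change in bond order that the two forming bonds have made, the charge on C1, the charge on N5, the charge on N9 and the charge on C8, all at the transition state.

How evenly do the two new bonds change in each member? The synchronicity at the transition state of the propyl member, 0.85, is larger than that at the transition state of the 3,5-difluorophenyl member, 0.74.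

Where does the step end? The reaction energy in electronic energy between the minima at the two ends of the path at ωB97M-V/def2-TZVP//B3LYP-D3(BJ)/def2-SVP in the gas phase for the 3,5-difluorophenyl member, -62.1 kcal/mol, and that for the propyl member, -61.4 kcal/mol, are about the same.

The barriers can also be read on the method that supplied the geometries. The propyl member has a barrier for the propyl member of 7.4 kcal/mol in electronic energy above the complex of the two partners at B3LYP-D3(BJ)/def2-SVP in the gas phase. The 3,5-difluorophenyl member has a barrier for the 3,5-difluorophenyl member of 6.1 kcal/mol in electronic energy above the complex of the two partners at B3LYP-D3(BJ)/def2-SVP in the gas phase.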